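Look first at what is actually drawn: `C[CH:4]([NH2:1])[C:8](C)(N)[C:2](=O)O>>C/[CH:4]=[C:8](\C)N.O=[C:2](O)[NH2:1]`. C4 carries a methyl group, a hydrogen and the amino nitrogen N1. Its neighbour C8 carries a methyl group, a second amino group and the carboxyl carbon C2. Comparing the two sides settles the bookkeeping: C2-N1 forms, C8-C2 and C4-N1 break, and C8-C4 rises to a double bond. N1 ends up on C2, next to the two oxygens, and the second amino group stays on C8. At the saddle point the reacting atoms C2, N1, C4 and C8 form a ring of four atoms.

That saddle point and the minima on both sides were optimised at B3LYP-D3(BJ)/def2-SVP in the gas phase, and every other level here is a single point on those structures. Three things have to be known before any figure for this step deserves trust. How high is the barrier? What separates the two ends of the path? And how far do these figures differ from level to level?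

Unless something else is named, an energy here is an electronic energy at B3LYP-D3(BJ)/def2-SVP in the gas phase, and a barrier is counted from the minimum at the reactant end of the path. Start with the height: the step has a barrier of 62.1 kcal/mol in electronic energy above the minimum at the reactant end of the path at B3LYP-D3(BJ)/def2-SVP in the gas phase. For the two ends, the calculation has a -2.8 kcal/mol reaction energy in electronic energy between the minima at the two ends of the path at B3LYP-D3(BJ)/def2-SVP in the gas phase.

What remains of these figures once the dispersion term is left out? The barrier comes out as a barrier of 62.3 kcal/mol in electronic energy above the minimum at the reactant end of the path at B3LYP/def2-SVP//B3LYP-D3(BJ)/def2-SVP in the gas phase. The two ends are then separated by a -4.8 kcal/mol reaction energy in electronic energy between the minima at the two ends of the path at B3LYP/def2-SVP//B3LYP-D3(BJ)/def2-SVP in the gas phase. What, then, is the dispersion term worth for this barrier? At B3LYP-D3(BJ)/def2-SVP, in electronic energy, the D3(BJ) dispersion term moves the barrier, counted from the minimum at the reactant end of the path, by 0.2 kcal/mol, which counts as about the same.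

The test is still narrow, and the next one changes functional and basis set at once, on the structures already in hand. This single point brings a barrier of 66.8 kcal/mol in electronic energy above the minimum at the reactant end of the path at M06-2X/def2-TZVP//B3LYP-D3(BJ)/def2-SVP in the gas phase. Between the two ends it has a -0.2 kcal/mol reaction energy in electronic energy between the minima at the two ends of the path at M06-2X/def2-TZVP//B3LYP-D3(BJ)/def2-SVP in the gas phase. How far does this barrier stand from the one at the level of the optimisation? In electronic energy in the gas phase, the change from B3LYP-D3(BJ)/def2-SVP to M06-2X/def2-TZVP//B3LYP-D3(BJ)/def2-SVP raises the barrier, counted from the minimum at the reactant end of the path, by 4.8 kcal/mol.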